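`Cc1ccc([N:8]([C:2](C)=[O:6])[SiH3:7])cc1`

Three groups sit on N8 in the amide `Cc1ccc([N:8]([C:2](C)=[O:6])[SiH3:7])cc1`: a silyl group whose silicon, Si7, carries three hydrogens; an acetyl group joined through its carbonyl carbon C2; and a benzene ring with a methyl group para to N8. The product as drawn is `Cc1ccc(/[N:8]=[C:2](\C)[O:6][SiH3:7])cc1`. As drawn, from left to right, this step is a 1,3-shift of a silyl group from nitrogen to oxygen. Next to N8 stands C2, which bears a methyl group and the doubly bonded oxygen O6. O6 has no further substituent in the reactant, and Si7 has four single bonds: three to hydrogen and one to N8. The atoms Si7, N8, C2 and O6 thus form an open chain, with silicon at one end and the carbonyl oxygen at the other. Both sides of the arrow contain the same atoms, and one molecule goes in and one comes out. Four labelled atoms take part in the change; the methyl group on C2, the aromatic ring on N8 and the hydrogens on Si7 keep their bonds as drawn. The Si7-N8 bond breaks and the Si7-O6 bond forms. Within the chain, N8-C2 rises to a double bond and C2-O6 drops to a single bond. In the product, O6 links C2 to Si7, and N8 bears the aromatic ring and its double bond to C2. Neither species carries a formal charge, and the benzene ring is the one ring on either side. The geometries come from B3LYP-D3(BJ)/def2-SVP; the barriers, electronic energies in the gas phase, count from the reactant at its lowest located minimum. At B3LYP/def2-SVP this step's barrier is 11.3 kcal/mol, at B3LYP-D3(BJ)/def2-SVP 12.5 kcal/mol: a move by +1.2 kcal/mol. The 137 steps of its class computed alike show +1.0 kcal/mol in the median for that change, eight of ten between +0.6 kcal/mol and +1.5 kcal/mol: this step lies inside that span. Add the class's median to a barrier at B3LYP/def2-SVP: in eight of ten or more of these steps the sum lay within 0.5 kcal/mol of the barrier at B3LYP-D3(BJ)/def2-SVP; on a next step of the class allow for as much. This step's own sum, 12.3 kcal/mol, misses its barrier at B3LYP-D3(BJ)/def2-SVP by 0.2 kcal/mol: within the allowance; without the median added the miss is 1.2 kcal/mol; this step is one of the 137 steps counted.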